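Which bonds change in the step `N#CC[C:6](CC#N)=[S+:1][O-:2].N#C[C:8]#[C:9]C#N>>N#CC[C:6]1(CC#N)[S:1][O:2][C:9](C#N)=[C:8]1C#N`, and what stands at its reacting atoms? C6 carries two cyanomethyl groups, each joined to it through a methylene carbon, and its double bond runs to S1. S1 bears a formal positive charge and is bonded to O2, which bears a formal negative charge. C8 and C9 are joined by a triple bond, and each carries one cyano group. No hydrogen stands on any of these five atoms. The step drawn here, read from left to right, is a 1,3-dipolar cycloaddition of a sulfine (a thiocarbonyl oxide) to an alkyne. Two bonds form: C6-C8, from the carbon of the carbon-sulfur double bond to one alkyne carbon, and O2-C9, from the oxygen to the other alkyne carbon. The two alkyne carbons are alike as drawn, so the labels C8 and C9 only mark which of them meets which end of the sulfine. C6-S1 drops to a single bond, and the triple bond C8-C9 becomes a double bond. The product `N#CC[C:6]1(CC#N)[S:1][O:2][C:9](C#N)=[C:8]1C#N` has a five-membered ring: C6, S1 and O2 come from the sulfine, C8 and C9 from the alkyne. In it C6 has four single bonds, to S1, to C8 and to the two methylene carbons. S1 and O2 each have two single bonds and no formal charge. On the ring double bond, C9 carries O2 and one cyano group, and C8 carries C6 and the other cyano group. As its zero a barrier has the separated molecules; the structures are the gas-phase ones throughout, and a solvent model is laid on them in single-point calculations; one level serves throughout, B3LYP-D3(BJ)/def2-SVP, and the energies are electronic. For this step a barrier of 11.4 kcal/mol in the gas phase stands beside one of 12.4 kcal/mol in a conductor-like polarizable continuum model of acetonitrile; the shift with the change of medium is +1.0 kcal/mol. Across the 695 steps counted in this class, the same change of medium shifts the barrier by +3.1 kcal/mol in the median, and by +1.5 kcal/mol to +4.2 kcal/mol in eight of ten; this step is one of the counted; it lies below that span. For a further step that belongs to this class, the barrier in the conductor-like model of acetonitrile is estimated as the one in the gas phase plus 3.1 kcal/mol; the margin that goes with the estimate is 1.6 kcal/mol, the span's greatest distance from the median; what the margin covers is the shift's spread among the counted steps, not a model's error; with 1.6 kcal/mol of margin on 3.1 kcal/mol, eight cases of ten share the sign of the shift, while its size runs from +1.5 kcal/mol to +4.2 kcal/mol. With this step's own numbers the rule reads 11.4 kcal/mol plus 3.1 kcal/mol, or 14.5 kcal/mol; the barrier computed in the conductor-like model of acetonitrile is 12.4 kcal/mol, and that leaves 2.1 kcal/mol, outside the margin; had nothing been added, only 1.0 kcal/mol would lie between the two: this step is served better without the rule. A basis as small as def2-SVP describes oxidised sulfur poorly. B3LYP-D3(BJ)/def2-SVP puts this step's gas-phase barrier too low: on the same geometries ωB97M-V/def2-TZVP gives 20.7 kcal/mol.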